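`N#CC[N:6]=[N+:2]=[N-:3].COC(=O)[CH:9]=[CH2:4]`

Look with me at the bonds this reaction has to deal with. N6-C4 forms, and N3-C9 forms. Those are the two new bonds; no bond is broken outright. The whole reaction, with labels on the reacting atoms, is `N#CC[N:6]=[N+:2]=[N-:3].COC(=O)[CH:9]=[CH2:4]>>COC(=O)[C@H:9]1[N:3]=[N:2][N:6](CC#N)[CH2:4]1`.

Who are the two partners? One is the azide `N#CC[N:6]=[N+:2]=[N-:3]`, a chain of three nitrogen atoms in which N6 carries a methylene group with a cyano group on it, N2 sits in the middle with a formal positive charge, and N3 is the terminal atom with a formal negative charge. The other is the acrylate `COC(=O)[CH:9]=[CH2:4]`, where C9 bears the methyl ester group and C4 is the methylene end of the alkene. Read the product `COC(=O)[C@H:9]1[N:3]=[N:2][N:6](CC#N)[CH2:4]1` and you find N6 joined to C4 and N3 joined to C9, so a ring closes. Count its members: N6, N2, N3, C9, C4, five atoms as drawn. Inside that ring C4-C9 and N2-N6 each drop to a single bond, and the ester group remains on C9.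

What is open? You can ask three things. Where on the path does the transition state lie? Do the bond changes come in one stage or in several? And how high is the barrier?

Two conventions are needed to follow the path. On the bonds, by bond order is meant the Wiberg bond order in the IAO basis, by charge the IAO charge. On the energies, what follows is electronic energy at B3LYP-D3(BJ)/def2-SVP in the gas phase wherever nothing else is named, with each barrier counted from the complex of the two partners.

Start at the reactant end and keep your eyes on the two gaps, nitrogen to carbon, that have to close. 4% into the stretch of the path in which the bonds change, the electronic energy at B3LYP-D3(BJ)/def2-SVP in the gas phase stands at 7.1 kcal/mol above the complex of the two partners; N6-C4 is 2.51 Å long (bond order 0.07), N3-C9 is 2.69 Å long (0.04).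

Now ask about the top of the profile. Where is it? In the calculation, the transition state lies at 44% of the stretch of the path in which the bonds change. The reacting atoms there form a ring of five atoms, with the ester carbonyl group s-cis to the reacting C4-C9 double bond. And what does that position mean for the bonds? Judged by how far the bond changes have come, the transition state is early.

How high is that top? The path's own profile gives a barrier of 15.4 kcal/mol in electronic energy above the complex of the two partners at B3LYP-D3(BJ)/def2-SVP in the gas phase. On the same geometries, the second level of theory yields a barrier of 19.8 kcal/mol in electronic energy above the complex of the two partners at ωB97M-V/def2-TZVP//B3LYP-D3(BJ)/def2-SVP in the gas phase.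

Next, the question of stages. For each new bond you can mark the place where its change is midway. For the bond at the methylene end, N6-C4 is half changed at 53% of the stretch of the path in which the bonds change. For the bond at the carbon that carries the ester group, N3-C9 is half changed at 58% of that stretch. As for the shape of the whole course, along the path the bonds change in one stage.

Finally, go to the product end and look once again at the same two distances, and at where the energy now stands relative to the complex. 98% into the stretch of the path in which the bonds change, the electronic energy at B3LYP-D3(BJ)/def2-SVP in the gas phase stands at 16.4 kcal/mol below the complex of the two partners; N6-C4 is 1.52 Å long (bond order 0.93), N3-C9 is 1.66 Å long (0.88).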